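How high is the barrier for this hydride step on cobalt? That is what you asked, and the answer begins with the drawing. `[CoH:3]<-1(<-[CH:2](=[CH2:6]1)[C@](CCC=C(C)C)(CBr)Cl)(<-[C-]#[O+])(<-[C-:4]#[O+])<-[P:5](c1ccccc1)(C)C>>[Co:3](<-[P:5](C)(C)c1ccccc1)([CH2:6][CH2:2][C@@](CBr)(CCC=C(C)C)Cl)(<-[C-:4]#[O+])<-[C-]#[O+]`. What happens here is a hydride shift from cobalt to the inner carbon of a bound alkene.

Read the metal first. Co3 carries the hydride H3 and holds the alkene C2-C6 side-on, with C6 as the terminal methylene. C2 bears a fully substituted stereocentre that holds a chlorine, a bromomethyl group and a side chain ending in a dimethyl-capped alkene. In the starting complex Co3 carries dimethylphenylphosphine and two carbon monoxide ligands. The source of energies and geometries is the neural network potential OrbMol v2; OrbMol v2 was fitted to ωB97M-V/def2-TZVPD, and a small network taught at this level on similar steps corrected energies and geometries alike.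

Which atoms move? C2-H3 forms, and Co3-H3 and Co3-C2 pass into an agostic contact. C6 stays on the metal and ends as the carbon of a cobalt alkyl, with C2 as its neighbour in the chain.

The drawing leaves some things open, and I put them to you as questions. Is the alkene in place for the shift before anything moves? At the start the alkene is already lined up with the bond from Co3 to H3. Where does P5 sit relative to H3 on the metal, and does that change? On Co3, P5 starts opposite H3, and at the end it still stands opposite H3. Does the metal keep a hold on H3 and C2 at the end? At the end H3 and C2 are held by Co3 in an agostic contact, which the drawing does not show. Which spin state went in? All three points were treated as singlets. How many ligand arrangements went in? One arrangement of the ligands was computed.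

Now the shape at the three points, beginning with the travelling hydrogen. Co3-H3 passes from 1.47 Å through 1.48 Å in the transition state to 1.63 Å. C2-H3 is 1.64 Å at the saddle and 1.23 Å in the product form. The metal's contact to the inner carbon comes next. Co3-C2 stands at 2.11 Å at the saddle, against 2.16 Å in the reactant form and 2.14 Å in the product form. The angle Co3-H3-C2 is 85° in the transition state. Then the terminal carbon and the alkene itself. Co3-C6 is 2.07 Å at the saddle and 1.98 Å in the product form. C2-C6 runs from 1.37 Å through 1.40 Å in the transition structure to 1.47 Å. The spectator ligands finish the picture. At the transition state Co3-P5 stands at 2.16 Å; it is 2.18 Å in the reactant form and 2.13 Å in the product form. Co3-C4 is 1.76 Å in the reactant form, 1.78 Å at the transition state and 1.81 Å in the product form.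

Now the energies. Values are gas-phase electronic energy, measured from the starting minimum. The step takes a climb of 1.6 kcal/mol to the saddle point. The barrier belongs to one starting conformer. The step ends 1.6 kcal/mol below its start. In one direction, forward or back, the barrier lies near the error of the method. The electronic energies hold no zero-point energy, and a hydrogen moves in this step. Two limits remain for your notes. No other reactive group of the molecule was tested. Just this step of the cycle was computed.

The drawing fixed which carbon ends on cobalt, and the calculation did not choose it.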